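The phenyl member: `C[N@@+:6](c1ccccc1)([CH2:2][C:5]#[CH:3])[O-:1]>>C[N:6](c1ccccc1)[O:1][CH:3]=[C:5]=[CH2:2]`. The 4-methoxyphenyl member: `COc1ccc([N@@+:6](C)([CH2:2][C:5]#[CH:3])[O-:1])cc1>>COc1ccc([N:6](C)[O:1][CH:3]=[C:5]=[CH2:2])cc1`. Taken from left to right as drawn, each of the two reactions is a [2,3] shift of propargylamine N-oxides to O-allenyl hydroxylamines.

The single change between the two structures is the group on N6: a phenyl group in the phenyl member, a 4-methoxyphenyl group in the 4-methoxyphenyl member. On the left-hand side of each reaction stands an N-oxide: N6 bears a formal positive charge and O1 a formal negative charge, and besides O1 and a methyl group, N6 carries the aromatic ring and the methylene carbon C2. C2 is bonded to C5, and C5 is joined by a triple bond to the terminal carbon C3. On the right-hand side stands a neutral O-allenyl hydroxylamine, with O1 bonded to N6 and to C3, and with C3, C5 and C2 forming the allene chain. In both members the C3-O1 bond forms and the C2-N6 bond breaks, and the two formal charges are gone. C3-C5 drops from a triple to a double bond, and C5-C2 rises to a double bond. The changed group sits on N6, an atom whose bond breaks, on both sides of the reaction. Its methoxy group stands further off, on the ring carbon opposite the one bonded to N6.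

Both reaction energies are defined alike: the difference between the reactant and the product, each at its lowest located minimum, with the left-hand side subtracted; what is compared throughout is the electronic reaction energy at B3LYP-D3(BJ)/def2-SVP; the same structures, those optimised in the gas phase, are used in both media; a difference of 1.0 kcal/mol or less is too close to call; above that, the lower reaction energy is the more negative or less positive one. In the gas phase, -25.5 kcal/mol is computed as the reaction energy of the phenyl member, -23.7 kcal/mol as that of the 4-methoxyphenyl member: a difference of 1.8 kcal/mol, and the phenyl member lies lower. Taken in a conductor-like polarizable continuum model of toluene, the reaction energy is -22.3 kcal/mol in the phenyl member's case and -20.6 kcal/mol in the 4-methoxyphenyl member's; the difference comes to 1.7 kcal/mol, and the lower value belongs to the phenyl member. The difference, the 4-methoxyphenyl member's reaction energy less the phenyl member's, is itself a reaction energy: that of a formal exchange, the 4-methoxyphenyl member's reaction run forwards and the phenyl member's run backwards. The shifts from the gas phase to the conductor-like model of toluene are +3.2 kcal/mol (the phenyl member) and +3.1 kcal/mol (the 4-methoxyphenyl member): the difference goes from +1.8 kcal/mol to +1.7 kcal/mol, a change of 0.1 kcal/mol. From 36 reactions of this class 46 pairs were formed and counted: 0.2 kcal/mol is the median size of a difference's change, 3.6 kcal/mol that of a reaction energy's shift; in eight pairs out of ten the change is 0.5 kcal/mol or less; a lower member is named in the gas phase in 25 pairs; in the conductor-like model of toluene that member stays lower in 23, gives way in none, and the call is too close in 2; this pair was itself counted for the class. For one more pair from the class, take the difference as it stands in the gas phase and use that value in the conductor-like model of toluene: eight pairs out of ten stay within 0.5 kcal/mol; in 23 of the 25 ranked pairs the lower member stays the same; single reaction energies are shifted at least twice as much, 3.6 kcal/mol against 0.2 kcal/mol in the median; what is measured is the change of medium, not the error of the continuum model. In this pair the difference changes by 0.1 kcal/mol, within the rule's 0.5 kcal/mol; the phenyl member stays the lower member, in the gas phase and in the conductor-like model of toluene.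

How often such an estimate holds was counted on some computed cases of the class; for further cases it may hold less often.

The gas-phase reaction energies are better taken from ωB97M-V/def2-TZVP, which on the same geometries gives -18.3 kcal/mol for the phenyl member and -16.5 kcal/mol for the 4-methoxyphenyl member.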